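What happens to the barrier of this step between two kinds of calculation, and what should I allow for on a next step like it?

In `[H]/N=[C:6](/C)[NH:4][CH:5](CC)[NH2:1]>>[H]/N=[C:6](/C)[NH2:1].[H]/[N:4]=[CH:5]/CC`, C6-N1 forms, N4-C6 breaks, C5-N1 breaks and C5-N4 rises to a double bond. The bonds that change in this step: a carbon-nitrogen bond forms, two carbon-nitrogen bonds break and a carbon-nitrogen single bond becomes a double bond; the members of its class, steps that start from one molecule, drawn from a public data set and recomputed here, share this pattern. Membership goes by the changing bonds and by which of them share an atom, not by what else the molecule bears; the largest member has 10 non-hydrogen atoms.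

Let us read the reactant `[H]/N=[C:6](/C)[NH:4][CH:5]([NH2:1])CC` atom by atom. It is an open chain. C5 bears one hydrogen, an ethyl group and two nitrogens, N1 and N4. N1 is an amino nitrogen with two hydrogens. N4 bears one hydrogen and links C5 to C6. C6 bears a methyl group and a doubly bonded nitrogen that carries one hydrogen. One product, the amidine `[H]/N=[C:6](/C)[NH2:1]`, has N1 as its amino group on C6. The other product, the imine `[H]/[N:4]=[CH:5]/CC`, has one hydrogen on N4 and has one hydrogen and the ethyl group on C5. At the saddle point, C6, N1, C5 and N4 form a ring of four atoms.

Geometries from B3LYP-D3(BJ)/def2-SVP; on them electronic energies in the gas phase, barriers from the minimum at the reactant end of the path. This step's barrier is 68.4 kcal/mol at M06-2X/def2-TZVP and 67.5 kcal/mol at ωB97M-V/def2-TZVP: it moves by -0.9 kcal/mol. Over 162 steps of the class, computed alike, that change has a median of -1.2 kcal/mol; its middle eight tenths run from -1.9 kcal/mol to -0.5 kcal/mol: this step lies inside that span. For a next step computed alike expect the barrier at ωB97M-V/def2-TZVP within 0.7 kcal/mol of its barrier at M06-2X/def2-TZVP plus the class's median: the sum lay that near in eight of ten or more of the steps counted. This step's own barriers, 68.4 kcal/mol at M06-2X/def2-TZVP and 67.5 kcal/mol at ωB97M-V/def2-TZVP, differ by 0.9 kcal/mol; with the median added the sum reads 67.2 kcal/mol and misses by 0.3 kcal/mol: within the allowance. The 162 steps counted include this step.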